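I start with what is drawn: `C/[N:7]=[CH:2]/[O:3][c:9]1cccc(C#N)c1>>C[N:7]([CH:2]=[O:3])[c:9]1cccc(C#N)c1`. The reactant `C/[N:7]=[CH:2]/[O:3][c:9]1cccc(C#N)c1` has a methyl group on N7 and a single hydrogen on C2. O3 sits between C2 and the aryl ring, bound to that ring at C9. So the ring moves from oxygen to nitrogen. C9-N7 forms. C9-O3 breaks. C2-N7 drops to a single bond, and O3-C2 rises to a double bond. I end at `CN(C=O)c1cccc(C#N)c1`.

Now the one change. The cyano group on the ring gives way to an oxazol-2-yl group in `C/[N:7]=[CH:2]/[O:3][c:9]1cccc(-c2ncco2)c1`. Either group stands meta to C9. It sits on no reacting atom and next to none.

The forecaster reasoned that C9 would take on negative charge at the transition state. It expected anything that stabilizes negative charge on the ring to lower the barrier. It thought that only inductive pull would reach C9 from the meta position. The forecaster judged the cyano group a strong inductive acceptor. It judged the oxazol-2-yl group a much weaker one. The forecaster expected the cyano member to have the lower barrier, and it guessed a figure for the gap.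

Energies are given in electronic energy at ωB97M-V/def2-TZVP//B3LYP-D3(BJ)/def2-SVP in the gas phase and a barrier is counted from the reactant at its lowest located minimum, unless something else is named. On the order of the two barriers, the blind forecast that the cyano member would have the lower barrier holds: the barrier in electronic energy above the reactant at its lowest located minimum at ωB97M-V/def2-TZVP//B3LYP-D3(BJ)/def2-SVP in the gas phase for the oxazol-2-yl member, 44.1 kcal/mol, is higher than that for the cyano member, 43.0 kcal/mol. The blind forecast of 1.5 kcal/mol for the gap by which the cyano member would lie below the other, both barriers taken in electronic energy above the reactant at its lowest located minimum at ωB97M-V/def2-TZVP//B3LYP-D3(BJ)/def2-SVP in the gas phase, came out 0.4 kcal/mol too large, which counts as a hit.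

I carry one difference into the structures: the barrier in electronic energy above the reactant at its lowest located minimum at ωB97M-V/def2-TZVP//B3LYP-D3(BJ)/def2-SVP in the gas phase of the cyano member lies 1.1 kcal/mol below that of the oxazol-2-yl member.

Next I look at each transition state. The bond orders are of Wiberg's kind, in the IAO basis and the charges are IAO charges, at B3LYP-D3(BJ)/def2-SVP. I take the bond coming in from nitrogen. C9-N7 at the transition state of the cyano member, 1.83 Å, is shorter than that bond at the transition state of the oxazol-2-yl member, 1.87 Å. I note that and turn to the bond going out to oxygen. C9-O3 at the transition state of the cyano member, 1.71 Å, is shorter than that bond at the transition state of the oxazol-2-yl member, 1.75 Å.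

How do the two bonds stand against each other in the oxazol-2-yl member? C9-O3 and C9-N7 are about equally far along at the transition state of the oxazol-2-yl member. Where on the path does the saddle point sit? The transition state is central in both members.

What about charge on the three reacting atoms? The two members are about the same in the charge on C9, the charge on O3 and the charge on N7, all at the transition state. I write that down and move on.

The step ends at the product. Where does each member land? The reaction energy in electronic energy between the reactant and the product, each at its lowest located minimum at ωB97M-V/def2-TZVP//B3LYP-D3(BJ)/def2-SVP in the gas phase for the cyano member, -19.9 kcal/mol, is higher than that for the oxazol-2-yl member, -21.0 kcal/mol.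

One more pair of barriers remains, at the geometry's own level: the barrier in electronic energy above the reactant at its lowest located minimum at B3LYP-D3(BJ)/def2-SVP in the gas phase for the oxazol-2-yl member, 44.9 kcal/mol, and that for the cyano member, 44.0 kcal/mol, are about the same.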